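On seeing `[H]/N=C/C(=C)/C(C)=C/C` and its two fragments `[CH-]=[NH2+]` and `C#C/C(C)=C/C`, the forecaster thought of a fragmentation that should cost a great deal. The forecaster reasoned that the hydrogen has to travel within a small cycle of moving atoms, and it reasoned that a vinylic hydrogen would be given up reluctantly. The forecaster judged the small ylide fragment to be a species of high energy, and it thought that the new alkyne would get no special help beyond its conjugation with the remaining alkene. From a step so costly in energy the forecaster inferred that the barrier should be very high. It reasoned that the carbon-carbon bond would already be parting at the top and that the hydrogen would be largely handed over, so the transition state was expected to be late. The breaking bond to hydrogen was expected to be stretched well past its normal length. The new bond to nitrogen should, the forecaster argued, be close to a normal bond of its kind yet still longer than one.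

What has to be known before any of this can be weighed? To begin with, which bonds are at stake. In the labelled reaction `[H]/[N:8]=[CH:6]/[C:1](/C(C)=C/C)=[CH2:7]>>[NH2+:8]=[CH-:6].C/C=C(\C)[C:1]#[CH:7]`, N8-H7 forms, C1-C6 breaks and C7-H7 breaks.

Where does the hydrogen sit at the top of the path? It starts on carbon, with a C7-H7 distance of 1.09 Å at the reactant end of the path. The optimised saddle point has an N8-H7 distance of 1.11 Å at the transition state, against an N8-H7 distance of 1.03 Å at the product end of the path. On that distance, the blind forecast of 1.25 Å for N8-H7 at the transition state was 0.14 Å too long, which counts as a hit. How far has the hydrogen left its carbon? The same structure shows a C7-H7 distance of 1.72 Å. The forecast of 1.50 Å for C7-H7 was 0.22 Å too short.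

What of the carbon-carbon bond? The path begins from a C1-C6 distance of 1.49 Å at the reactant end of the path and reaches a C1-C6 distance of 2.29 Å at the transition state.

Lengths alone do not say how far a bond has changed, and a second measure needs its definition: by bond order is meant the Wiberg bond order in the IAO basis, by charge the IAO charge, at B3LYP-D3(BJ)/def2-SVP. By that measure N8-H7 has made 79% of its change in bond order at the transition state, and C7-H7 has made 81% of its change in bond order. For the skeleton, C1-C6 has made 72% of its change in bond order. Over the whole set, the three forming and breaking bonds have made 77% of their change in bond order on average. As to where the saddle point lies between the two ends, the blind forecast that the transition state would be late holds: this is a late transition state.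

How does the path treat the two bonds that H7 takes part in? In the calculation along the path C7-H7 and N8-H7 change together, and along the path the bonds change in one stage.

Only the energies remain to be asked about, and they need a convention: the level is ωB97M-V/def2-TZVP//B3LYP-D3(BJ)/def2-SVP in the gas phase and the energies are given in electronic energy, unless something else is named; a barrier is counted from the minimum at the reactant end of the path. How do the two ends of the path compare? The computed path has a reaction energy in electronic energy between the minima at the two ends of the path at ωB97M-V/def2-TZVP//B3LYP-D3(BJ)/def2-SVP in the gas phase that comes to 69.4 kcal/mol. How high is the top? The climb comes out as a barrier of 86.3 kcal/mol in electronic energy above the minimum at the reactant end of the path at ωB97M-V/def2-TZVP//B3LYP-D3(BJ)/def2-SVP in the gas phase. Set against this number, the blind forecast of 70.0 kcal/mol for the barrier in electronic energy above the minimum at the reactant end of the path at ωB97M-V/def2-TZVP//B3LYP-D3(BJ)/def2-SVP in the gas phase was 16.3 kcal/mol too low.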